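Start with the nitrone `c1ccc([N+:7](=[CH2:2])[O-:6])cc1`. N7 carries the phenyl ring and a positive formal charge, O6 sits on N7 with a negative formal charge, and C2 is a bare methylene end double-bonded to N7. The partner is the terminal alkyne `FC(F)C[C:5]#[CH:3]`. C3 carries only a hydrogen, while C5 carries the difluoroethyl chain, with a methylene group right next to the alkyne carbon and the two fluorines on the carbon beyond it.

The two ends of the nitrone can meet the two ends of the triple bond in two ways. The first is the substituted carbon at carbon path: `c1ccc([N+:7](=[CH2:2])[O-:6])cc1.FC(F)C[C:5]#[CH:3]>>FC(F)C[C:5]1=[CH:3][O:6][N:7](c2ccccc2)[CH2:2]1`. Here C2-C5 and O6-C3 form, giving the ring `FC(F)CC1=CON(c2ccccc2)C1`. The second is the substituted carbon at oxygen path: `c1ccc([N+:7](=[CH2:2])[O-:6])cc1.FC(F)C[C:5]#[CH:3]>>FC(F)C[C:5]1=[CH:3][CH2:2][N:7](c2ccccc2)[O:6]1`. Here C2-C3 and O6-C5 form, giving the ring `FC(F)C[C:5]1=[CH:3][CH2:2][N:7](c2ccccc2)[O:6]1`. Each product is a five-membered ring holding C2, N7, O6, C3 and C5. In both, C2-N7 drops to a single bond, and the triple bond between C3 and C5 ends up as a double bond in the ring.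

The forecaster reasoned that the oxygen end would be the most open site of the nitrone. It reasoned that putting C5 against O6 would keep the difluoroethyl chain away from the phenyl ring. The forecaster argued that the nitrone carbon would be the more electrophilic end, and that C3 would carry the larger share of the donating orbital of the alkyne. That argument would again pair C2 with C3 and O6 with C5. The forecaster judged that the fluorines would act weakly through the methylene spacer and would erode this preference only slightly. The forecaster expected that the substituted carbon at oxygen path would have the lower barrier. It guessed a size for the gap as well.

For the energies, the setting, unless another is named: electronic energy, ωB97M-V/def2-TZVP//B3LYP-D3(BJ)/def2-SVP, the gas phase, with a barrier measured from the separated molecules. The blind forecast that the substituted carbon at oxygen path would have the lower barrier holds: the barrier in electronic energy above the separated molecules at ωB97M-V/def2-TZVP//B3LYP-D3(BJ)/def2-SVP in the gas phase on the substituted carbon at oxygen path, 7.9 kcal/mol, is lower than that on the substituted carbon at carbon path, 10.3 kcal/mol. On the size of the gap, the blind forecast of 2.0 kcal/mol for the gap by which the substituted carbon at oxygen path would lie below the other, both barriers taken in electronic energy above the separated molecules at ωB97M-V/def2-TZVP//B3LYP-D3(BJ)/def2-SVP in the gas phase, came out 0.4 kcal/mol too small, which counts as a hit.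

Next come the transition states themselves. The charges are IAO charges and the bond orders are of Wiberg's kind, in the IAO basis, at B3LYP-D3(BJ)/def2-SVP. On both paths the reacting atoms form a ring of five atoms at the transition state. The transition state is early in both paths. Taking the new bonds of one path, C2-C3 has covered 34% of the way to its product bond order at the transition state of the substituted carbon at oxygen path, and O6-C5 has covered 23% of the way to its product bond order. On the other path, C2-C5 has covered 33% of the way to its product bond order at the transition state of the substituted carbon at carbon path, and O6-C3 has covered 27% of the way to its product bond order.

Now the two paths side by side. The substituted carbon at oxygen path is favoured over the substituted carbon at carbon path, of the paths computed. Put as one figure, the barrier in electronic energy above the separated molecules at ωB97M-V/def2-TZVP//B3LYP-D3(BJ)/def2-SVP in the gas phase of the substituted carbon at carbon path lies 2.4 kcal/mol above that of the substituted carbon at oxygen path. The geometry method has its own pair of barriers: the barrier in electronic energy above the separated molecules at B3LYP-D3(BJ)/def2-SVP in the gas phase on the substituted carbon at carbon path, 4.2 kcal/mol, is higher than that on the substituted carbon at oxygen path, 2.4 kcal/mol. At the far end of each path stands the finished ring, and there the reaction energy in electronic energy between the separate, relaxed molecules of the two sides at ωB97M-V/def2-TZVP//B3LYP-D3(BJ)/def2-SVP in the gas phase on the substituted carbon at oxygen path, -55.3 kcal/mol, is lower than that on the substituted carbon at carbon path, -53.4 kcal/mol.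

That leaves the charges on the atoms that are bonding. At the methylene end, the charge on C2 at the transition state of the substituted carbon at oxygen path, -0.18 e, and that at the transition state of the substituted carbon at carbon path, -0.19 e, are about the same. At the oxygen end, the charge on O6 at the transition state of the substituted carbon at carbon path, -0.43 e, is more positive than that at the transition state of the substituted carbon at oxygen path, -0.48 e.

Does the charge on O6 go along with the barrier here?

In this pair the lower barrier in electronic energy above the separated molecules at ωB97M-V/def2-TZVP//B3LYP-D3(BJ)/def2-SVP in the gas phase goes with the more negative charge on O6 at the transition state.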